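The structures as drawn, `C[C:5]([CH3:6])=[CH:1]/[C:8](C)=[N:3]/c1ccncc1>>C[C:5](=[CH2:6])/[CH:1]=[C:8](/C)[NH:3]c1ccncc1`, put two methyl groups on C5, and C6 is one of them, carrying H6. C5 is joined by a double bond to C1, which holds one hydrogen and links onward to C8. C8 bears a methyl group of its own and is joined by a double bond to N3, and N3 carries a pyridine ring through the ring carbon opposite the ring nitrogen. C6, C5, C1, C8 and N3 make a chain of five atoms, with H6 on C6 at one end and N3 at the other.

The step drawn here, read from left to right, is a [1,5] sigmatropic shift of hydrogen from a methyl group, cis to the imine carbon and facing the lone pair of nitrogen, to the nitrogen of a 1-azadiene, giving a dienamine.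

Comparing the two sides, H6-C6 breaks and H6-N3 forms. C6-C5 rises to a double bond, C1-C8 rises to a double bond, C5-C1 drops to a single bond and C8-N3 drops to a single bond. The second methyl group on C5, the methyl group on C8 and the pyridine ring are drawn alike on both sides.

The saddle point of this shift and the minima on both sides were optimised at B3LYP-D3(BJ)/def2-SVP, and three further levels are single points on those structures. How high is the barrier at the level of the optimisation itself? What does each further level give for the barrier and for the reaction energy, and how far does each barrier lie from the one at the level of the optimisation?

Here the level is B3LYP-D3(BJ)/def2-SVP in the gas phase, energies are told in electronic energy and a barrier is measured from the reactant at its lowest located minimum, save where something else is named. For the saddle point the calculation finds a barrier of 24.8 kcal/mol above the reactant at its lowest located minimum, in electronic energy at B3LYP-D3(BJ)/def2-SVP in the gas phase. The step as a whole comes with a reaction energy of 3.1 kcal/mol between the reactant and the product, each at its lowest located minimum, in electronic energy at B3LYP-D3(BJ)/def2-SVP in the gas phase.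

The next level to take up keeps the basis set of the optimisation and changes the functional. Its saddle point carries a barrier of 26.6 kcal/mol above the reactant at its lowest located minimum, in electronic energy at ωB97X-D/def2-SVP//B3LYP-D3(BJ)/def2-SVP in the gas phase. The step as a whole comes with a reaction energy of 3.8 kcal/mol between the reactant and the product, each at its lowest located minimum, in electronic energy at ωB97X-D/def2-SVP//B3LYP-D3(BJ)/def2-SVP in the gas phase. From B3LYP-D3(BJ)/def2-SVP to ωB97X-D/def2-SVP//B3LYP-D3(BJ)/def2-SVP the barrier, counted from the reactant at its lowest located minimum, rises by 1.8 kcal/mol; both barriers are in electronic energy in the gas phase.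

The same functional with a different basis set comes next. Here the saddle point carries a barrier of 28.3 kcal/mol above the reactant at its lowest located minimum, in electronic energy at ωB97X-D/6-311+G(d,p)//B3LYP-D3(BJ)/def2-SVP in the gas phase. For the step as a whole the calculation has a reaction energy of 4.6 kcal/mol between the reactant and the product, each at its lowest located minimum, in electronic energy at ωB97X-D/6-311+G(d,p)//B3LYP-D3(BJ)/def2-SVP in the gas phase. From B3LYP-D3(BJ)/def2-SVP to ωB97X-D/6-311+G(d,p)//B3LYP-D3(BJ)/def2-SVP the barrier, counted from the reactant at its lowest located minimum, rises by 3.5 kcal/mol; both barriers are in electronic energy in the gas phase.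

The last level brings a further functional and a further basis set. What does it give for the same structures? The saddle point carries a barrier of 30.1 kcal/mol above the reactant at its lowest located minimum, in electronic energy at M06-2X/6-31G(d)//B3LYP-D3(BJ)/def2-SVP in the gas phase. The step as a whole comes with a reaction energy of 6.4 kcal/mol between the reactant and the product, each at its lowest located minimum, in electronic energy at M06-2X/6-31G(d)//B3LYP-D3(BJ)/def2-SVP in the gas phase. From B3LYP-D3(BJ)/def2-SVP to M06-2X/6-31G(d)//B3LYP-D3(BJ)/def2-SVP the barrier, counted from the reactant at its lowest located minimum, rises by 5.3 kcal/mol; both barriers are in electronic energy in the gas phase.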